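`COC(=O)O[C:3]1=[CH:8][C@H:2](C)[S:5](=O)(=O)[CH2:7]1`

A carbonate oxygen sits on C3, a methyl group sits on C2, and two oxo oxygens sit on S5. C7 is a methylene carbon, and C8 carries a single hydrogen. C3 is double-bonded to C8, while S5 is bonded to both C2 and C7, and these links close the ring. The ring as drawn has five members, one of them sulfur. The whole step as drawn is `COC(=O)O[C:3]1=[CH:8][C@H:2](C)[S:5](=O)(=O)[CH2:7]1>>COC(=O)O[C:3](/[CH:8]=[CH:2]/C)=[CH2:7].O=[S:5]=O`. As drawn, from left to right, this step is a cheletropic loss of sulfur dioxide from a 3-sulfolene to a diene.

The drawing fixes what must happen to the bonds. Two bonds break, C2-S5 and C7-S5, and S5 leaves with both of its oxygens as sulfur dioxide. C2-C8 rises to a double bond, C3-C7 rises to a double bond, and C8-C3 drops to a single bond. The four carbons C7, C3, C8 and C2 remain as an open chain, with the carbonate oxygen still on C3 and the methyl group still on C2.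

From the structures alone, one would expect the two carbon-sulfur bonds to be unequal partners. With its methyl group, C2 was expected to hold the weaker bond to sulfur, and C2-S5 should stretch first. C7-S5 should lag at the unsubstituted methylene end, since that bond was expected to be the stronger one. The forecaster reasoned that both bonds would still go in one continuous event through a single transition state. The forecaster argued that the cost would lie in partly cleaving two carbon-sulfur bonds before the conjugation of the diene could help. The methyl group on C2 and the oxygen on C3 should both lower that cost. The forecaster concluded that the barrier should lie somewhat below that of the unsubstituted parent. The forecaster judged that the step would be uphill in electronic energy; it concluded that the transition state would be central.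

The path itself comes next. Throughout, energies are given in electronic energy at B3LYP-D3(BJ)/def2-SVP in the gas phase, unless something else is named, and a barrier is counted from the minimum at the reactant end of the path. For the changing bonds, by bond order is meant the Wiberg bond order in the IAO basis. The first question is where along the path the top of the climb stands. The transition state comes at 54% of the stretch of the path in which the bonds change. The blind forecast that the transition state would be central holds: judged by how far the bond changes have come, the transition state is central. As to the shape of the whole path, the forecast that the path would run in one stage holds: the path runs in one stage.

The atoms to watch in the molecule are S5 and its two carbon neighbours, C2 and C7. Their distances and bond orders describe the structure in the middle of the stretch. At 50% of the stretch of the path in which the bonds change the electronic energy at B3LYP-D3(BJ)/def2-SVP in the gas phase is 18.9 kcal/mol above the minimum at the reactant end of the path, with C2-S5 at 2.40 Å (bond order 0.32), C7-S5 at 2.11 Å (0.49).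

How high is the climb? It comes out as a 19.2 kcal/mol barrier in electronic energy above the minimum at the reactant end of the path at B3LYP-D3(BJ)/def2-SVP in the gas phase. Beside it stands a 32.3 kcal/mol barrier in electronic energy above the minimum at the reactant end of the path at ωB97M-V/def2-TZVP//B3LYP-D3(BJ)/def2-SVP in the gas phase. The blind forecast of 31.0 kcal/mol for the barrier in electronic energy above the minimum at the reactant end of the path at B3LYP-D3(BJ)/def2-SVP in the gas phase came out 11.8 kcal/mol too high.

Do the two carbon-sulfur bonds change at one moment, or one after the other? Each bond can be placed on the path by the point where its change is at the middle of its course. C2-S5 reaches half of its change at 46% of the stretch of the path in which the bonds change, and C7-S5 reaches half of its change at 57% of that stretch. On the matter of sequence, the blind forecast that C2-S5 would change before C7-S5 along the path has the numbers leaning in its favour: they put C2-S5 ahead, though not by enough on every measure for a firm call.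

The same two carbon-sulfur contacts remain the thing to look at towards the far side of the stretch, where S5 and its oxygens are parting from the carbon chain. At 98% of the stretch of the path in which the bonds change the electronic energy at B3LYP-D3(BJ)/def2-SVP in the gas phase is 8.9 kcal/mol above the minimum at the reactant end of the path, with C2-S5 at 2.87 Å (bond order 0.04), C7-S5 at 2.73 Å (0.09). The point at 98% of that stretch is not the path's end: its energy stands 8.9 kcal/mol above the minimum at the product end of the path. The calculation gives a reaction energy of 0.0 kcal/mol in electronic energy between the minima at the two ends of the path at B3LYP-D3(BJ)/def2-SVP in the gas phase. B3LYP-D3(BJ)/def2-SVP puts this step's reaction energy too low: on the same geometries ωB97M-V/def2-TZVP gives +13.1 kcal/mol.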